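How high is the barrier when this alcohol hands two hydrogens to this aldehyde, and what does that number actually count?

Start with the groups around the reacting atoms in `FC(F)[CH2:7][OH:1].COC(=O)c1ccc([CH:2]=[O:8])cc1>>FC(F)[CH:7]=[O:1].COC(=O)c1ccc([CH2:2][OH:8])cc1`. C7 carries the hydroxyl oxygen O1 and stands next to a carbon bearing two fluorines. C2 is the carbon of an aldehyde group on a benzene ring, and an ester group sits on the opposite ring position. As drawn, H7-C7 and O1-H1 break, while H7-C2 and H1-O8 form. C7-O1 rises to a double bond, and C2-O8 drops to a single bond.

The step drawn here, read from left to right, is an uncatalysed transfer of two hydrogens from an alcohol to a carbonyl group.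

Now look ahead from the structures alone. The forecaster reasoned that no metal or acid would polarize the carbonyl, so the hydride would meet a weakly activated carbon. It reasoned that the two fluorines would make the hydride on C7 harder to release. The ester group should make C2 slightly more electrophilic and help a little. The forecaster argued that the difluoromethyl group would destabilize the new carbonyl, so this oxidation should cost more than that of an ordinary alcohol. It expected the aromatic aldehyde to lose conjugation on reduction and return less than a simple aliphatic aldehyde. Both effects should push the exchange uphill.

Now for the calculation: the level is ωB97M-V/def2-TZVP//B3LYP-D3(BJ)/def2-SVP in the gas phase, the energies are given in electronic energy and a barrier is counted from the separated molecules, unless something else is named. The saddle point stands at a barrier of 33.8 kcal/mol above the separated molecules, in electronic energy at ωB97M-V/def2-TZVP//B3LYP-D3(BJ)/def2-SVP in the gas phase. The blind forecast of 38.0 kcal/mol for the barrier in electronic energy above the separated molecules at ωB97M-V/def2-TZVP//B3LYP-D3(BJ)/def2-SVP in the gas phase turned out 4.2 kcal/mol too high.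

Next, ask where the count begins. The two partners can form a complex, and the calculation then has a barrier of 41.5 kcal/mol above the complex of the two partners, in electronic energy at ωB97M-V/def2-TZVP//B3LYP-D3(BJ)/def2-SVP in the gas phase. Counted from the complex of the two partners the barrier in electronic energy at B3LYP-D3(BJ)/def2-SVP in the gas phase is 12.7 kcal/mol higher than counted from the separated molecules. Keep basis-set superposition in mind: with a double-zeta basis, partners that sit close use each other's basis functions, so the complex and the saddle point both come out a few kcal/mol too low relative to the separated molecules.

Now keep the structures and change the level. Keeping the structures of the saddle point and of the minima on both sides as B3LYP-D3(BJ)/def2-SVP gave them, the barrier in electronic energy above the separated molecules in the gas phase is 24.4 kcal/mol at B3LYP-D3(BJ)/def2-SVP, 33.0 kcal/mol at M06-2X/def2-TZVP, 26.9 kcal/mol at PBE0-D3(BJ)/def2-TZVP, 33.1 kcal/mol at ωB97X-D/def2-TZVP and 33.8 kcal/mol at ωB97M-V/def2-TZVP. The shifts can be read one at a time. With B3LYP-D3(BJ)/def2-SVP as the reference, M06-2X/def2-TZVP//B3LYP-D3(BJ)/def2-SVP gives a barrier, counted from the separated molecules, that is 8.6 kcal/mol higher, in electronic energy in the gas phase. Then, with B3LYP-D3(BJ)/def2-SVP as the reference, PBE0-D3(BJ)/def2-TZVP//B3LYP-D3(BJ)/def2-SVP gives a barrier, counted from the separated molecules, that is 2.5 kcal/mol higher, in electronic energy in the gas phase. Finally, with B3LYP-D3(BJ)/def2-SVP as the reference, ωB97X-D/def2-TZVP//B3LYP-D3(BJ)/def2-SVP gives a barrier, counted from the separated molecules, that is 8.7 kcal/mol higher, in electronic energy in the gas phase.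

Last comes the surrounding medium. The barrier, counted from the separated molecules, rises by 1.6 kcal/mol on the way from the gas phase into a conductor-like polarizable continuum model of acetonitrile, at B3LYP-D3(BJ)/def2-SVP, in electronic energy. The barrier, counted from the separated molecules, moves by 0.6 kcal/mol on the way from the gas phase into the SMD (solvation model based on density) continuum model of acetonitrile, at B3LYP-D3(BJ)/def2-SVP, in electronic energy: the two values count as about the same. The barrier, counted from the separated molecules, moves by 1.0 kcal/mol on the way from the gas phase into a conductor-like polarizable continuum model of toluene, at B3LYP-D3(BJ)/def2-SVP, in electronic energy: the two values count as about the same. The barrier, counted from the separated molecules, moves by 0.7 kcal/mol on the way from the gas phase into the SMD (solvation model based on density) continuum model of toluene, at B3LYP-D3(BJ)/def2-SVP, in electronic energy: the two values count as about the same.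

Where does the step lead? It has a reaction energy that comes to 14.8 kcal/mol between the minima at the two ends of the path, in electronic energy at ωB97M-V/def2-TZVP//B3LYP-D3(BJ)/def2-SVP in the gas phase. It also has a reaction energy that comes to 17.6 kcal/mol between the minima at the two ends of the path, in electronic energy at B3LYP-D3(BJ)/def2-SVP in the gas phase. The step shows a reaction energy that comes to 10.3 kcal/mol between the separate, relaxed molecules of the two sides, in electronic energy at ωB97M-V/def2-TZVP//B3LYP-D3(BJ)/def2-SVP in the gas phase. The blind forecast of 8.0 kcal/mol for the reaction energy in electronic energy between the separate, relaxed molecules of the two sides at ωB97M-V/def2-TZVP//B3LYP-D3(BJ)/def2-SVP in the gas phase turned out 2.3 kcal/mol too low.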